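The question is this: in the step `C[N+:8](=[CH2:4])[B-:5](F)(F)[CH2:6]/[CH:1]=[CH:7]/C>>C[N:8]([CH2:4][C@@H:7](C)[CH:1]=[CH2:6])[B:5](F)F`, which bonds change, how far have they come at the transition state, and how high is the barrier?

C7-C4 has to form and C6-B5 has to break. As drawn, from left to right, this step is a transfer of the allyl group from boron to the imine carbon within the adduct of an allylborane with an imine, over a ring of six, giving an aminoborane. In the reactant, C4 is the methylene end of a double bond to N8, and N8 carries a formal plus charge, a methyl group and B5. B5 carries a formal minus charge, two fluorine atoms and C6. C6 is bonded to C1, and C1 is double-bonded to C7, which bears a methyl group. Going from C4 through N8, B5, C6, C1 and C7 and back to C4 traces the ring of six in which the bonds shift. In the drawn product, C1-C6 rises to a double bond, while C7-C1 and N8-C4 each drop to a single bond. Both formal charges are gone.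

How long are the two reacting bonds at the saddle point, and how far has each come? The ring of six is a chair at the saddle point. This structure has a single imaginary frequency of 357i cm-1 and shows 2.09 Å for C7-C4 and 1.81 Å for C6-B5 at the transition state. Those distances stand against a C6-B5 distance of 1.64 Å at the reactant end of the path and a C7-C4 distance of 1.55 Å at the product end of the path. By bond order is meant the Wiberg bond order in the IAO basis, by charge the IAO charge, at B3LYP-D3(BJ)/def2-SVP. On that measure, C7-C4 has made 43% of its change in bond order at the transition state, and C6-B5 has made 31% of its change in bond order. For the pair C7-C4 and C6-B5, the calculation has a synchronicity of 0.84 at the transition state.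

What has happened to the other bonds of the ring? The allyl part has a bond order of 1.31 for C1-C6 at the transition state and a bond order of 1.44 for C7-C1. At the nitrogen, the optimised structure has a bond order of 1.40 for N8-C4 and a bond order of 0.86 for N8-B5.

Does the imine carbon take up charge on the way? C4 bears -0.06 e on C4 at the reactant end of the path and -0.10 e on C4 at the transition state.

Where on the path does this structure lie? The saddle point is early, and along the path the bonds change in one stage.

How high is the climb to it? Here the level is ωB97M-V/def2-TZVP//B3LYP-D3(BJ)/def2-SVP in the gas phase, energies are told in electronic energy and a barrier is measured from the reactant at its lowest located minimum, save where something else is named. The calculation puts the step at an 8.5 kcal/mol barrier in electronic energy above the reactant at its lowest located minimum at ωB97M-V/def2-TZVP//B3LYP-D3(BJ)/def2-SVP in the gas phase.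

Where does the step end? It closes with a reaction energy of -24.2 kcal/mol in electronic energy between the reactant and the product, each at its lowest located minimum at ωB97M-V/def2-TZVP//B3LYP-D3(BJ)/def2-SVP in the gas phase.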